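The ketene `CC(C)[C:4](C)=[C:3]=O` carries a methyl group and an isopropyl group on C4, and C3 next to it is doubly bonded both to C4 and to its own oxygen. The partner `FC[CH:8]=[O:5]` is an aldehyde: C8 bears one hydrogen and a fluoromethyl group, and O5 is doubly bonded to C8. The fluorine stands on the carbon next to C8.

Which bonds have to change? The new bonds are C4-C8 and C3-O5. C4-C3 drops to a single bond, and C8-O5 drops to a single bond. The product `CC(C)[C@@]1(C)C(=O)O[C@H]1CF` holds a four-membered ring of three carbons and one oxygen. One ring carbon keeps the methyl and isopropyl groups, and its neighbour on the other side carries the fluoromethyl group.

Where does the saddle point of this step come from? The saddle point and the minima on both sides were optimised at B3LYP-D3(BJ)/def2-SVP, and every other level named here is a single point on those structures. Two questions remain open: how high is the barrier, and how far does the number differ from level to level?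

How high, then? What follows is electronic energy at B3LYP-D3(BJ)/def2-SVP in the gas phase wherever nothing else is named, with each barrier counted from the separated molecules. The step has a barrier in electronic energy above the separated molecules at B3LYP-D3(BJ)/def2-SVP in the gas phase that comes to 20.5 kcal/mol. Between its two ends stands a reaction energy in electronic energy between the separate, relaxed molecules of the two sides at B3LYP-D3(BJ)/def2-SVP in the gas phase that comes to -37.3 kcal/mol.

What part of that barrier belongs to the dispersion term? With the term left off, the step has a barrier in electronic energy above the separated molecules at B3LYP/def2-SVP//B3LYP-D3(BJ)/def2-SVP in the gas phase that comes to 28.2 kcal/mol. At B3LYP-D3(BJ)/def2-SVP, in electronic energy, the D3(BJ) dispersion term lowers the barrier, counted from the separated molecules, by 7.7 kcal/mol. Beside it stands a reaction energy in electronic energy between the separate, relaxed molecules of the two sides at B3LYP/def2-SVP//B3LYP-D3(BJ)/def2-SVP in the gas phase that comes to -30.3 kcal/mol.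

What happens when the dispersion term stays and only the basis set is exchanged? The step then has a barrier in electronic energy above the separated molecules at B3LYP-D3(BJ)/def2-TZVP//B3LYP-D3(BJ)/def2-SVP in the gas phase that comes to 24.9 kcal/mol. Set against B3LYP-D3(BJ)/def2-SVP, B3LYP-D3(BJ)/def2-TZVP//B3LYP-D3(BJ)/def2-SVP raises the barrier, counted from the separated molecules, by 4.4 kcal/mol, both in electronic energy in the gas phase. Its companion is a reaction energy in electronic energy between the separate, relaxed molecules of the two sides at B3LYP-D3(BJ)/def2-TZVP//B3LYP-D3(BJ)/def2-SVP in the gas phase that comes to -28.9 kcal/mol.

One level remains, with another functional on that same basis set. What does it give? Here the step has a barrier in electronic energy above the separated molecules at PBE0-D3(BJ)/def2-TZVP//B3LYP-D3(BJ)/def2-SVP in the gas phase that comes to 21.9 kcal/mol. Its companion is a reaction energy in electronic energy between the separate, relaxed molecules of the two sides at PBE0-D3(BJ)/def2-TZVP//B3LYP-D3(BJ)/def2-SVP in the gas phase that comes to -38.2 kcal/mol. Set against B3LYP-D3(BJ)/def2-SVP, PBE0-D3(BJ)/def2-TZVP//B3LYP-D3(BJ)/def2-SVP raises the barrier, counted from the separated molecules, by 1.4 kcal/mol, both in electronic energy in the gas phase.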